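On seeing `CO[c:4]1[cH:1][cH:2]o[cH:6]1.CCOC(=O)C[CH:5]=[O:3]>>CCOC(=O)C[C@H:5]1[C@H:2]2O[C@H:6]([C:4](OC)=[CH:1]2)[O:3]1`, the forecaster thought at once of the stabilisation that the five-membered ring would have to give up. The step drawn here, read from left to right, is a hetero-Diels-Alder reaction of a diene with a heterodienophile. Partner A is `CO[c:4]1[cH:1][cH:2]o[cH:6]1`, which bears C1, C2, C4 and C6, and partner B is `CCOC(=O)C[CH:5]=[O:3]`, which bears O3 and C5.

Which bonds change? Two bonds form, C2-C5 and C6-O3, and the ring oxygen ends up as a bridge joining C2 and C6. C5-O3 drops to a single bond. C1-C4 rises to a double bond, while C2-C1 and C4-C6 drop to single bonds. The methoxy group sits on C4, next to C6, and the chain with the ester group stands on C5.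

What should this cost? The forecaster reasoned that the lost ring stabilisation would make the barrier distinctly higher than for an open-chain diene. It judged the aldehyde to be only mildly activated. It thought the methoxy group would help somewhat. With neither catalyst nor solvent, the forecaster expected a slow process.

What should the two forming bonds look like at the saddle point? The forecaster reasoned that the contact between the carbon terminus C2 and the carbonyl carbon C5 would matter most. It expected C6-O3 to be noticeably longer than C2-C5 because oxygen is the harder and less polarisable atom. It concluded that the transition state would be central in its degree of bond formation.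

How high is the barrier, then? Unless the sentence names something else, read every energy as electronic energy at ωB97M-V/def2-TZVP on geometries from B3LYP-D3(BJ)/def2-SVP in the gas phase and every barrier as measured from the separated molecules. On the geometries optimised at B3LYP-D3(BJ)/def2-SVP, the saddle point's and those of the minima on both sides, the barrier in electronic energy above the separated molecules in the gas phase comes to 20.9 kcal/mol at B3LYP-D3(BJ)/def2-SVP, 23.0 kcal/mol at M06-2X/6-311+G(d,p), 24.4 kcal/mol at M06-2X/def2-TZVP, 24.0 kcal/mol at ωB97X-D/6-311+G(d,p) and 23.1 kcal/mol at ωB97M-V/def2-TZVP. The blind forecast of 27.0 kcal/mol for the barrier in electronic energy above the separated molecules at ωB97M-V/def2-TZVP//B3LYP-D3(BJ)/def2-SVP in the gas phase proved 3.9 kcal/mol too high.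

Where does the step end? The calculation arrives at a -6.0 kcal/mol reaction energy in electronic energy between the separate, relaxed molecules of the two sides at ωB97M-V/def2-TZVP//B3LYP-D3(BJ)/def2-SVP in the gas phase.

Does a continuum medium move the barrier? At B3LYP-D3(BJ)/def2-SVP, in electronic energy, the SMD (solvation model based on density) continuum model of acetonitrile in place of the gas phase moves the barrier, counted from the separated molecules, by 0.0 kcal/mol: the two values count as about the same. The second medium tells its own part: at B3LYP-D3(BJ)/def2-SVP, in electronic energy, the SMD (solvation model based on density) continuum model of toluene in place of the gas phase moves the barrier, counted from the separated molecules, by 0.2 kcal/mol: the two values count as about the same.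

Which pair of frontier orbitals lies closer? For the separate molecules, the calculation places the HOMO of partner A at -5.9 eV at B3LYP-D3(BJ)/def2-SVP and the LUMO of partner B at -1.0 eV at B3LYP-D3(BJ)/def2-SVP. The gap from the HOMO of partner A to the LUMO of partner B at B3LYP-D3(BJ)/def2-SVP, 4.9 eV, is smaller than the gap from the HOMO of partner B to the LUMO of partner A at B3LYP-D3(BJ)/def2-SVP, 7.5 eV.

Which way does charge move on the road to the saddle point? The bond orders are of Wiberg's kind, in the IAO basis and the charges are IAO charges, at B3LYP-D3(BJ)/def2-SVP. Between the two molecules, partner A has given up 0.31 e of charge at the transition state, and partner B has taken up 0.31 e of charge at the transition state.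

What does the saddle point look like? It is exo, with the reacting atoms in a ring of six atoms, and it has a single imaginary frequency of 513i cm-1. The optimised structure has C2-C5 at 1.86 Å at the transition state. The forecast of 2.05 Å for C2-C5 proved 0.19 Å too long. For the carbon-oxygen bond, the same structure has C6-O3 at 2.03 Å. The forecast of 2.45 Å for C6-O3 proved 0.42 Å too long. The product has C2-C5 at 1.57 Å at the product end of the path and C6-O3 at 1.44 Å.

How far have the bonds come at that point? The computed structure carries C2-C5 with a bond order of 0.61 at the transition state and C6-O3 with a bond order of 0.36, and the old carbonyl stands as C5-O3 with a bond order of 1.34. For the new bonds, C2-C5 has made 64% of its change in bond order, and C6-O3 has made 40% of its change in bond order. The two forming bonds have made 52% of their change in bond order on average. The blind forecast that the transition state would be central holds: the saddle point is central.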